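`[C-:1]#[O+:9].C=N[C:8](=C)[NH:3]C`

Start with the drawn structures. In both reactions carbon monoxide, `[C-:1]#[O+:9]`, meets an enamine whose carbon C8 bears a terminal methylene group by a double bond, the methylamino nitrogen N3, and one further group. That further group is the one thing that changes. In the methylideneamino member the enamine is `C=N[C:8](=C)[NH:3]C`, and the group is attached to C8 through its nitrogen. In the hydroxymethyl member the enamine is `C=[C:8](CO)[NH:3]C`, and the group is attached to C8 through a saturated carbon that carries a hydroxyl group. The changed group sits directly on a reacting atom. C8 gives up N3 and takes on C1.

Set the reactants beside the product, `C=N[C:8](=C)[C:1](=[O:9])[NH:3]C`, and the bookkeeping is plain. C1-C8 forms, N3-C1 forms, and N3-C8 breaks. The carbon of carbon monoxide stands between N3 and C8 in the product, as the carbonyl carbon of an amide. At the saddle point C1, N3 and C8 form a three-membered ring, with O9 outside it.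

From the structures alone, the forecaster reasoned that electron density would build up at C8 as the nitrogen departs and the carbon monoxide carbon arrives. It reasoned that the methylideneamino group could take up that density through its conjugated carbon-nitrogen double bond. The hydroxymethyl group, in the forecaster's view, would offer only a weak inductive pull. The forecaster thought that conjugation would also stabilise the reactant enamine of the methylideneamino member, so that its advantage should be moderate. The forecaster expected the methylideneamino member to have the lower barrier.

A word on the energies: unless something else is named, an energy here is an electronic energy at B3LYP-D3/TZVP in the gas phase, and a barrier is counted from the separate reactants, each as the data set optimised it on its own. The energies are the RGD1 data set's own, at B3LYP-D3/TZVP; the set assigned each saddle point to its reaction with a trained classifier and reports no path followed from any of them at a DFT level; bond orders and charges are ours, at B3LYP-D3(BJ)/def2-SVP on the data set's geometries. On the two barriers, the blind forecast that the methylideneamino member would have the lower barrier holds: the barrier in electronic energy at B3LYP-D3/TZVP in the gas phase (above the separate reactants, each as the data set optimised it on its own) for the methylideneamino member, 73.8 kcal/mol, is lower than that for the hydroxymethyl member, 77.1 kcal/mol. Between the members, the barrier in electronic energy at B3LYP-D3/TZVP in the gas phase (above the separate reactants, each as the data set optimised it on its own) of the methylideneamino member lies 3.3 kcal/mol below that of the hydroxymethyl member. As for the size of the gap, the blind forecast of 3.0 kcal/mol for the gap by which the methylideneamino member would lie below the other, both barriers taken in electronic energy at B3LYP-D3/TZVP in the gas phase (above the separate reactants, each as the data set optimised it on its own), came out 0.3 kcal/mol too small, which counts as a hit.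

Now the two saddle points, side by side. For the charges that follow, charges are IAO charges and bond orders are Wiberg bond orders in the IAO basis, at B3LYP-D3(BJ)/def2-SVP on the data set's geometries. The changed group stands on C8, and the charge there is the natural thing to ask about: the charge on C8 at the transition state of the methylideneamino member, 0.20 e, is more positive than that at the transition state of the hydroxymethyl member, 0.09 e. Elsewhere in the three-membered ring, the two members are about the same in the C1-C8 distance, the N3-C1 distance, the N3-C8 distance, the charge on C1 and the charge on N3, all at the transition state. The two bonds to N3 can be set against each other within each member. In the optimised structure, N3-C1 at the transition state of the methylideneamino member, 1.58 Å, is shorter than N3-C8, 1.69 Å. Likewise, N3-C8 at the transition state of the hydroxymethyl member, 1.72 Å, is longer than N3-C1, 1.58 Å. On where the saddle point stands between the two sides, the transition state is central in both members. That leaves the product side, where the reaction energy in electronic energy at B3LYP-D3/TZVP in the gas phase (between the molecules of the two sides, each as the data set optimised it on its own) for the hydroxymethyl member, -23.3 kcal/mol, is higher than that for the methylideneamino member, -25.0 kcal/mol.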